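Start with the bonds in `Fc1cccc([C@H:3]2[CH2:6][C:5](C(F)(F)F)=[N:8]2)c1>>Fc1cccc(/[CH:3]=[N:8]/[C:5](C(F)(F)F)=[CH2:6])c1`: C6-C3 is the one that breaks. As drawn, C6-C5 rises to a double bond, N8-C3 rises to a double bond, and C5-N8 drops to a single bond. The ring of four atoms opens, and you are left with an open chain.

Now, what have we changed? That reactant carries a 3-fluorophenyl group on C3. Its partner in today's comparison, `CCC(=O)[C@H:3]1[CH2:6][C:5](C(F)(F)F)=[N:8]1`, carries a propanoyl group on the same atom. Everything else stays as it was, the trifluoromethyl group on C5 included. Where does the change sit, then? Right on a reacting atom: C3 loses its bond to C6 and gains double-bond character towards N8.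

That leaves you with some open questions. What does the swap do to the barrier? Does C6-C3 stand at a different point at the saddle? Does the step end in a different place?

Take the energies now, and keep the convention in mind: the level is ωB97M-V/def2-TZVP//B3LYP-D3(BJ)/def2-SVP in the gas phase and the energies are given in electronic energy, unless something else is named; a barrier is counted from the reactant at its lowest located minimum. In the calculation, from the propanoyl member to the 3-fluorophenyl member the barrier in electronic energy above the reactant at its lowest located minimum at ωB97M-V/def2-TZVP//B3LYP-D3(BJ)/def2-SVP in the gas phase goes down by 5.1 kcal/mol, from 35.5 kcal/mol to 30.4 kcal/mol.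

Next, look at each transition state in turn. The propanoyl member passes through a shape in which its carbonyl group is s-trans to the forming N8-C3 double bond. Which bond do you ask about? Take the one that breaks at the atom carrying the changed group, C6-C3. For the measure of its progress, the bond orders are of Wiberg's kind, in the IAO basis, at B3LYP-D3(BJ)/def2-SVP. How far has that bond come in each member? Computed side by side, the share of its change in bond order that C6-C3 has made at the transition state of the propanoyl member, 43%, and that at the transition state of the 3-fluorophenyl member, 44%, are about the same. And where does the saddle stand along the path? Here the transition state is central in both members.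

Where does the step end, once the chain is open? For the two products, the reaction energy in electronic energy between the separate, relaxed molecules of the two sides at ωB97M-V/def2-TZVP//B3LYP-D3(BJ)/def2-SVP in the gas phase for the 3-fluorophenyl member, -7.9 kcal/mol, is lower than that for the propanoyl member, -4.0 kcal/mol.

One more question for you: what do the barriers look like at the level used for the geometries? The barrier in electronic energy above the reactant at its lowest located minimum at B3LYP-D3(BJ)/def2-SVP in the gas phase for the propanoyl member, 31.7 kcal/mol, is higher than that for the 3-fluorophenyl member, 26.2 kcal/mol.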